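The bonds to be made and broken can be read from `N[CH2:1]/[N:8]=[N:7]\[CH3:4]>>N/[CH:1]=[N:8]/[N:7]=[CH2:4].[H][H]`: H1-H4 forms, and C1-H1 and C4-H4 break. The two departing hydrogen atoms sit at the two ends of a chain of four heavy atoms, C1, N8, N7 and C4, and leave as one molecule. Along this chain the drawn bonds change as well: N8-N7 drops to a single bond, and C1-N8 and C4-N7 each rise to a double bond, all in the same step. C1 keeps its amino group and a second hydrogen, while C4 begins as a methyl carbon and ends as a methylene end. At the saddle point the reacting atoms form a ring of six atoms, H1, C1, N8, N7, C4 and H4. That saddle point and the minima on both sides were optimised at B3LYP-D3(BJ)/def2-SVP in the gas phase; every other level here is a single point on those geometries.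

How high is this saddle point above the reactant minimum? How far does that number differ from level to level, and what is the energy between the two ends of the path at each of them? As a convention, energies are given in electronic energy at B3LYP-D3(BJ)/def2-SVP in the gas phase, unless something else is named, and a barrier is counted from the minimum at the reactant end of the path. The dispersion term comes first: at B3LYP-D3(BJ)/def2-SVP, in electronic energy, the D3(BJ) dispersion term lowers the barrier, counted from the minimum at the reactant end of the path, by 1.6 kcal/mol. Two further shifts remain. Next, set against B3LYP-D3(BJ)/def2-SVP, M06-2X/def2-TZVP//B3LYP-D3(BJ)/def2-SVP raises the barrier, counted from the minimum at the reactant end of the path, by 7.6 kcal/mol, both in electronic energy in the gas phase. Last of the shifts, set against B3LYP-D3(BJ)/def2-SVP, ωB97M-V/def2-TZVP//B3LYP-D3(BJ)/def2-SVP raises the barrier, counted from the minimum at the reactant end of the path, by 7.7 kcal/mol, both in electronic energy in the gas phase. With each shift stated, the barriers themselves come in the same order of levels: keeping the structures of the saddle point and of the minima on both sides as B3LYP-D3(BJ)/def2-SVP gave them, the barrier in electronic energy above the minimum at the reactant end of the path in the gas phase is 47.6 kcal/mol at B3LYP-D3(BJ)/def2-SVP, 49.1 kcal/mol at B3LYP/def2-SVP, 55.2 kcal/mol at M06-2X/def2-TZVP and 55.3 kcal/mol at ωB97M-V/def2-TZVP.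

Now the two ends of the path, in the same order. The reactant side is one molecule and the product side is two. For the geometry's own level the calculation has a reaction energy of 5.3 kcal/mol in electronic energy between the minima at the two ends of the path at B3LYP-D3(BJ)/def2-SVP in the gas phase. Next comes a reaction energy of 4.0 kcal/mol in electronic energy between the minima at the two ends of the path at B3LYP/def2-SVP//B3LYP-D3(BJ)/def2-SVP in the gas phase. Then comes a reaction energy of 8.5 kcal/mol in electronic energy between the minima at the two ends of the path at M06-2X/def2-TZVP//B3LYP-D3(BJ)/def2-SVP in the gas phase. The series closes with a reaction energy of 9.3 kcal/mol in electronic energy between the minima at the two ends of the path at ωB97M-V/def2-TZVP//B3LYP-D3(BJ)/def2-SVP in the gas phase.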